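Start with the groups on and next to the reacting atoms, in the drawing you have in front of you: `N[C:5](N)=[C:8](N)C[C:6](O)=[O:9]>>N[C:5]1(N)[O:9][C@:6]2(O)C[C@@:8]21N`. What changes in this step is this: a carbon-carbon bond forms, a carbon-oxygen bond forms, a carbon-carbon double bond becomes a single bond and a carbon-oxygen double bond becomes a single bond; the class of this step holds steps that start from one molecule, taken from a public data set and computed anew, that share one pattern of such changes with it. Membership goes by the changing bonds and by which of them share an atom, not by what else the molecule bears; the largest member has 9 non-hydrogen atoms.

What do you see left of the arrow? One open chain with no ring in it. C5 carries two amino groups and is double-bonded to C8. C8 carries a third amino group and a methylene carbon. That methylene carbon links C8 to C6, the carbon of a carboxylic acid group, and C6 bears a hydroxyl group and the doubly bonded oxygen O9.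

Which bonds change? C6-C8 forms, and C5-O9 forms. C5-C8 drops to a single bond, and C6-O9 drops to a single bond.

What is new in the product? A three-membered ring of C6, C8 and the methylene carbon, and another ring through C5, O9, C6 and C8, the two sharing C6-C8. C5 now bears its two amino groups, O9 and C8. C6 bears its hydroxyl group, O9, C8 and the methylene carbon. C8 bears its amino group, C5, C6 and the methylene carbon, and O9 links C5 to C6.

Measured from the minimum at the reactant end of the path, the two barriers share one level, B3LYP-D3(BJ)/def2-SVP in the gas phase, which also gave geometries and harmonic frequencies; in this class one molecule passes through the saddle point. Zero-point energy is what a molecule's vibrations keep at absolute zero; a barrier takes in its change from starting point to saddle point. With zero-point energy the barrier of this step reads 57.6 kcal/mol, in electronic energy 59.4 kcal/mol: they differ by the correction, -1.8 kcal/mol. In the 107 steps counted for this class the median correction is -1.6 kcal/mol, four in five from -2.5 kcal/mol to -1.0 kcal/mol; this step's correction lies inside that range. With only the electronic barrier of a further step in hand: take off 1.6 kcal/mol, keep 0.9 kcal/mol as margin; at least four of five counted steps lay inside. For this step the median correction gives 57.8 kcal/mol, the computed barrier 57.6 kcal/mol: a gap of 0.2 kcal/mol, inside the margin.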